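The task is to say how high the barrier of the step `C[Si](C)(C)[N:5]=[N+:3]=[N-:2].c1cc([C:4]#[CH:7])ccn1>>C[Si](C)(C)[n:5]1[n:3][n:2][cH:7][c:4]1-c1ccncc1` is and what its transition state looks like, judged from the structures and then from the calculation.

The forecaster could see the structures, the bonds that change, the level and the medium, and it could see no number of the calculation. The step drawn here, read from left to right, is a 1,3-dipolar cycloaddition of an azide to an alkyne. Partner A is `C[Si](C)(C)[N:5]=[N+:3]=[N-:2]`, which bears N2, N3 and N5, and partner B is `[CH:7]#[C:4]c1ccncc1`, which bears C4 and C7. In partner A the nitrogen chain runs N5, N3, N2, with a trimethylsilyl group on N5. In partner B the triple bond C4-C7 carries a pyridine ring on C4 and a hydrogen on C7. The bonds N5-C4 and N2-C7 form. The product `C[Si](C)(C)n1nncc1-c1ccncc1` carries a five-membered ring of three nitrogens and two carbons, with the silyl group on one ring nitrogen and the pyridine ring on the neighbouring ring carbon.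

The forecaster mistook the azide terminus N2 for the more nucleophilic end, which in an azide is the substituted nitrogen, here N5. It judged that the terminal carbon C7 would be the more electrophilic carbon, with an electron-poor pyridine ring on C4. On that reasoning, the N2-C7 bond should be the shorter of the two at the transition state. The N5-C4 bond was expected to stay longer, because it would join two substituted atoms.

For the barrier, the forecaster expected the alkyne to have to bend and the azide to have to lose its linearity. It expected the frontier orbital match to be only modest. It reasoned that the silyl group on N5 would add to the cost of approaching C4, and that the pyridine ring would give only mild activation of the alkyne. The forecaster concluded that these costs would make for a barrier of some height above the complex of the two partners. It reasoned that the step would release much energy, since two pi bonds would give way to two sigma bonds. The transition state should then lie early, with both forming bonds still long.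

In the calculation the path runs in one stage. The optimised saddle point comes with N5-C4 measuring 2.22 Å at the transition state. The forecast of 2.35 Å for N5-C4 came out 0.13 Å too long, which counts as a hit. At the other pair of reacting atoms the structure has N2-C7 measuring 2.05 Å; the forecast of 2.15 Å for N2-C7 came out 0.10 Å too long, which counts as a hit. N2-C7 at the transition state, 2.05 Å, is shorter than N5-C4, 2.22 Å. The finished ring has N5-C4 measuring 1.37 Å at the product end of the path and N2-C7 measuring 1.36 Å.

How far have the bonds come at the saddle point? Charges are IAO charges and bond orders are Wiberg bond orders in the IAO basis, at B3LYP-D3(BJ)/def2-SVP. The two forming bonds show a bond order of 0.27 for N5-C4 at the transition state and a bond order of 0.37 for N2-C7. The bonds within the partners stand at a bond order of 1.52 for N5-N3, a bond order of 2.05 for N3-N2 and a bond order of 2.46 for C4-C7. N5-C4 stands at 21% of its change in bond order, and N2-C7 stands at 27% of its change in bond order. The calculation assigns this structure a synchronicity of 0.88 at the transition state. Between the partners, partner A has given up 0.03 e of charge at the transition state, and partner B has taken up 0.03 e of charge at the transition state. On average the two forming bonds stand at 24% of their change in bond order at the transition state, and the blind forecast that the transition state would be early holds: the saddle point is early.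

The frontier orbitals come next. Partner A has the HOMO of partner A at -7.1 eV at B3LYP-D3(BJ)/def2-SVP and the LUMO of partner A at 0.0 eV at B3LYP-D3(BJ)/def2-SVP. Partner B has the HOMO of partner B at -7.2 eV at B3LYP-D3(BJ)/def2-SVP and the LUMO of partner B at -1.7 eV at B3LYP-D3(BJ)/def2-SVP. The gap from the HOMO of partner B to the LUMO of partner A at B3LYP-D3(BJ)/def2-SVP, 7.1 eV, is larger than the gap from the HOMO of partner A to the LUMO of partner B at B3LYP-D3(BJ)/def2-SVP, 5.4 eV.

What remains is the energy of the step. Unless something else is named, an energy here is an electronic energy at ωB97X-D/def2-TZVP on geometries from B3LYP-D3(BJ)/def2-SVP in the gas phase, and a barrier is counted from the complex of the two partners. The whole step comes to a reaction energy of -58.7 kcal/mol in electronic energy between the minima at the two ends of the path at ωB97X-D/def2-TZVP//B3LYP-D3(BJ)/def2-SVP in the gas phase. What does it cost to reach the saddle point? The electronic distortion energy of partner A at B3LYP-D3(BJ)/def2-SVP in the gas phase, 21.5 kcal/mol, is larger than that of partner B, 9.4 kcal/mol. Split into its parts, the climb reads like this: the 21.5 kcal/mol of electronic energy to distort partner A, the 9.4 kcal/mol of electronic energy to distort partner B and the electronic interaction energy of -16.7 kcal/mol between them add up to the barrier of 14.2 kcal/mol in electronic energy above the separated molecules at B3LYP-D3(BJ)/def2-SVP in the gas phase. The height that the task asks for is a 28.0 kcal/mol barrier in electronic energy above the complex of the two partners at ωB97X-D/def2-TZVP//B3LYP-D3(BJ)/def2-SVP in the gas phase. The blind forecast of 26.0 kcal/mol for the barrier in electronic energy above the complex of the two partners at ωB97X-D/def2-TZVP//B3LYP-D3(BJ)/def2-SVP in the gas phase came out 2.0 kcal/mol too low, which counts as a hit.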